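Let us start with the drawing on the board and read it from left to right: `COC(=O)[C@H:9]([F:7])[CH2:8][SiH3:6]>>COC(=O)[CH:9]=[CH2:8].[F:7][SiH3:6]`. On the left, C9 carries F7 and the ester group, and it is bonded to C8. C8 is a methylene carbon that carries the silyl group, where Si6 bears three hydrogens. So fluorine and silicon sit on neighbouring carbons, and the carbonyl carbon of the ester group hangs on C9. On the right we have two molecules. In one, C8 and C9 are joined by a double bond, with the ester group still on C9. In the other, F7 sits on Si6, beside the same three hydrogens. Reading across, Si6-F7 forms, Si6-C8 breaks and C9-F7 breaks, while C8-C9 rises to a double bond. Si6, F7, C8 and C9 are the atoms we keep our eyes on, and the ester group stays as drawn on both sides.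

The step drawn here, read from left to right, is a four-centre beta-elimination of a 2-substituted ethylsilane.

We now want numbers on this step, so we fix our conventions on the board. The level is B3LYP-D3(BJ)/def2-SVP in the gas phase and the energies are given in electronic energy, unless something else is named; a barrier is counted from the minimum at the reactant end of the path. By bond order is meant the Wiberg bond order in the IAO basis, by charge the IAO charge.

We mark F7 with its distances to Si6 and to C9, and we add Si6-C8. 2% into the stretch of the path in which the bonds change, the electronic energy at B3LYP-D3(BJ)/def2-SVP in the gas phase stands at 6.4 kcal/mol above the minimum at the reactant end of the path; Si6-F7 is 2.48 Å long (bond order 0.05), Si6-C8 is 1.91 Å long (0.88), C9-F7 is 1.42 Å long (0.83).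

Now we walk up the path and keep our eyes on the same atoms. Where does the transition state lie? The transition state lies at 54% of the stretch of the path in which the bonds change. What do Si6-F7, Si6-C8 and C9-F7 look like at that point? 54% into the stretch of the path in which the bonds change, the electronic energy at B3LYP-D3(BJ)/def2-SVP in the gas phase stands at 35.4 kcal/mol above the minimum at the reactant end of the path; Si6-F7 is 1.90 Å long (bond order 0.35), Si6-C8 is 2.12 Å long (0.52), C9-F7 is 1.88 Å long (0.32). How far have the changes in these bonds come at this saddle point? Judged by how far the bond changes have come at the transition state, 52% on average (under 40% early, over 60% late), the transition state is central; the per cent of the stretch says where it lies on the way, which is another measure. How high does the saddle point stand? The calculation gives a 35.4 kcal/mol barrier in electronic energy above the minimum at the reactant end of the path at B3LYP-D3(BJ)/def2-SVP in the gas phase. Beside it stands a 33.9 kcal/mol barrier in electronic energy above the minimum at the reactant end of the path at ωB97M-V/def2-TZVP//B3LYP-D3(BJ)/def2-SVP in the gas phase. The path has a single stage.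

Then we turn to Si6, F7 and C8, out toward the right of the stretch. 98% into the stretch of the path in which the bonds change, the electronic energy at B3LYP-D3(BJ)/def2-SVP in the gas phase stands at 4.2 kcal/mol above the minimum at the reactant end of the path; Si6-F7 is 1.66 Å long (bond order 0.66), Si6-C8 is 2.63 Å long (0.09), C9-F7 is 2.32 Å long (0.02). At 98% of that stretch the path is not yet at its end: the energy there lies 21.3 kcal/mol above the minimum at the product end of the path. The step as drawn has a -17.1 kcal/mol reaction energy in electronic energy between the minima at the two ends of the path at B3LYP-D3(BJ)/def2-SVP in the gas phase.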